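In `C[CH:4]([C-:8]=[NH2+:2])[CH3:3]>>C/[CH:4]=[C:8](\[NH2:2])[CH3:3]` the carbon C8 carries a formal negative charge and is joined to just two atoms: C4, and the nitrogen N2, which is drawn with a double bond to C8, two hydrogens and a formal positive charge. In this step a carbon-carbon bond forms, a carbon-carbon bond breaks, a carbon-carbon single bond becomes a double bond and a carbon-nitrogen double bond becomes a single bond; the steps of its class, steps that start from one molecule, taken from a public data set and computed anew, all share this pattern of bonds between the same elements. In the steps of one class the same bonds change and the same ones share an atom; the members have at most 10 non-hydrogen atoms. Next door to C8, C4 is the middle carbon of an isopropyl group: it holds one hydrogen and two methyl groups, one labelled C3 and the other unlabelled. The reactant is neutral overall, with its two formal charges on the adjacent atoms C8 and N2. The methyl group C3 is the one that shifts, from C4 to its neighbour C8. The C3-C4 bond breaks and the new C3-C8 bond forms. At the saddle point C3, C4 and C8 form a three-membered ring, and N2 lies outside it. The C8-N2 bond drops to a single bond, and the C8-C4 bond rises to a double bond. Both formal charges are gone in the product, where C8 bears the methyl group C3 and an amino group, and C4 bears one hydrogen and one methyl group. Counted from the minimum at the reactant end of the path: electronic energies, gas phase, geometries from B3LYP-D3(BJ)/def2-SVP throughout. 40.6 kcal/mol at M06-2X/def2-TZVP, 41.8 kcal/mol at ωB97M-V/def2-TZVP: this step's barrier moves by +1.2 kcal/mol between the two. The class's own record, 137 steps computed alike: a median move of +2.1 kcal/mol, eight of ten from +1.2 kcal/mol to +2.8 kcal/mol: this step lies at the lower edge of that span. For a next step of this class computed alike, add the class's median to its barrier at M06-2X/def2-TZVP and allow 0.9 kcal/mol either way for the barrier at ωB97M-V/def2-TZVP: the sum lay that near in eight of ten or more of the steps counted. 1.2 kcal/mol is this step's miss with nothing added, 0.9 kcal/mol its miss with the median added (40.6 kcal/mol gives 42.7 kcal/mol, against 41.8 kcal/mol at ωB97M-V/def2-TZVP); the second is within the allowance. This step is one of the 137 steps counted.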